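Both reactants carry the same chain, and the one change sits at its ketone end. In `COc1ccccc1[C:2](=[O:1])/[CH:6]=[CH:5]\[O:7][C:4](C)=O` the carbon C2 bears a 2-methoxyphenyl group, and in `C[C:4](=O)[O:7]/[CH:5]=[CH:6]\[C:2](=[O:1])c1ccccn1` it bears a 2-pyridyl group. C2 holds the ketone oxygen O1 and is joined to C6, C6 is double-bonded to C5, and C5 holds O7, which carries the acetyl group through its carbon C4. The varied group thus stands directly on a reacting atom. As drawn, the acetyl group passes from O7 to O1: O1-C4 forms and O7-C4 breaks. C2-C6 rises to a double bond and C5-O7 rises to a double bond, while O1-C2 drops to a single bond and C6-C5 drops to a single bond.

The forecaster pictured O1 as the nucleophile toward C4, with C2 taking on a share of positive charge. It reasoned that the 2-methoxyphenyl ring would push electron density toward O1 and would support that charge on C2. The forecaster expected the 2-pyridyl ring to withdraw density, leaving O1 a weaker nucleophile and C2 less able to tolerate positive character. The forecaster expected the 2-methoxyphenyl member to reach the transition state more easily, and it judged the difference moderate because the aryl group stands one bond removed from the forming and breaking bonds.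

Barriers are counted from the reactant at its lowest located minimum; unless something else is named they are given in electronic energy, in the gas phase, at ωB97M-V/def2-TZVP//B3LYP-D3(BJ)/def2-SVP. On the direction of the effect, the blind forecast that the 2-methoxyphenyl member would have the lower barrier holds: the barrier in electronic energy above the reactant at its lowest located minimum at ωB97M-V/def2-TZVP//B3LYP-D3(BJ)/def2-SVP in the gas phase for the 2-pyridyl member, 17.4 kcal/mol, is higher than that for the 2-methoxyphenyl member, 16.1 kcal/mol. As to its size, the blind forecast of 2.5 kcal/mol for the gap by which the 2-methoxyphenyl member would lie below the other, both barriers taken in electronic energy above the reactant at its lowest located minimum at ωB97M-V/def2-TZVP//B3LYP-D3(BJ)/def2-SVP in the gas phase, came out 1.2 kcal/mol too large, which counts as a hit. In the calculation, the barrier in electronic energy above the reactant at its lowest located minimum at ωB97M-V/def2-TZVP//B3LYP-D3(BJ)/def2-SVP in the gas phase of the 2-methoxyphenyl member lies 1.3 kcal/mol below that of the 2-pyridyl member.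

The transition states come next. The group on C2 stands next to O1. The bond to ask about is then O1-C4, the new bond, and subsequently O7-C4, the bond that breaks. By bond order is meant the Wiberg bond order in the IAO basis, at B3LYP-D3(BJ)/def2-SVP. Across these bonds, the two members are about the same in the mean share of their change in bond order that the two forming and breaking bonds have made, the share of its change in bond order that O1-C4 has made, the share of its change in bond order that O7-C4 has made and the synchronicity, all at the transition state. Along the path, the transition state is central in both members. Where the step ends, the reaction energy in electronic energy between the separate, relaxed molecules of the two sides at ωB97M-V/def2-TZVP//B3LYP-D3(BJ)/def2-SVP in the gas phase for the 2-pyridyl member, 3.1 kcal/mol, and that for the 2-methoxyphenyl member, 2.1 kcal/mol, are about the same. Finally, the barrier in electronic energy above the reactant at its lowest located minimum at B3LYP-D3(BJ)/def2-SVP in the gas phase for the 2-methoxyphenyl member, 12.9 kcal/mol, is lower than that for the 2-pyridyl member, 14.4 kcal/mol.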